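Let me lay out the step: `FC(F)(F)[C:5]#[N+:4][O-:1].CC[CH:7]=[S:9]>>CC[C@@H:7]1[O:1][N:4]=[C:5](C(F)(F)F)[S:9]1`. Two bonds have to form, C5-S9 and O1-C7. S9-C7 drops to a single bond. C5-N4 is drawn triple on the left and double on the right. O1-N4 is drawn single on both sides, yet I keep it in view. N4 carries a formal positive charge on the left and O1 a formal negative one; on the right both are neutral.

As drawn, from left to right, this step is a 1,3-dipolar cycloaddition of a nitrile oxide to a thiocarbonyl group.

Partner A is `[O-:1][N+:4]#[C:5]C(F)(F)F`, which bears O1, N4 and C5, and partner B is `CC[CH:7]=[S:9]`, which bears C7 and S9. The trifluoromethyl group sits on C5, an atom that must take a new bond. An ethyl group and a hydrogen sit on C7, the other carbon in play. The product is a ring of five atoms: O1, N4, C5, S9 and C7.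

I now have my questions. How long are the two new contacts at the saddle point? How much has changed there in the old bonds? Which partner gives electrons? What does it cost to bend each partner into shape? How high is the step, and where does it end?

Lengths come next. The optimised structure has 2.43 Å for C5-S9 and 2.54 Å for O1-C7 at the transition state. I set beside them C5-S9 measuring 1.77 Å at the product end of the path and O1-C7 measuring 1.44 Å.

Now the bonding itself. Charges are IAO charges and bond orders are Wiberg bond orders in the IAO basis, at B3LYP-D3(BJ)/def2-SVP. How far has each new bond come? C5-S9 has covered 24% of the way to its product bond order at the transition state, and O1-C7 has covered 17% of the way to its product bond order. I turn to the old bonds and read C5-N4 with a bond order of 2.13, S9-C7 with a bond order of 1.70 and O1-N4 with a bond order of 1.46. Where does that place the saddle point? On average the two forming bonds stand at 21% of their change in bond order, and the saddle point is early. What of the shape of the path? The path runs in one stage, with a synchronicity of 0.83 at the transition state.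

Electrons next. Which way do they go? I compare the two orbital pairings. The gap from the HOMO of partner B to the LUMO of partner A at B3LYP-D3(BJ)/def2-SVP, 5.1 eV, is smaller than the gap from the HOMO of partner A to the LUMO of partner B at B3LYP-D3(BJ)/def2-SVP, 6.2 eV. I check that against the charge each partner carries at the saddle point. Partner B has given up 0.05 e of charge at the transition state, and partner A has taken up 0.05 e of charge at the transition state.

I am ready for energies. What follows is enthalpy at ωB97X-D/def2-SVP on geometries from B3LYP-D3(BJ)/def2-SVP in the gas phase wherever nothing else is named, with each barrier counted from the complex of the two partners. What does the bending cost? The electronic distortion energy of partner B at B3LYP-D3(BJ)/def2-SVP in the gas phase, 1.8 kcal/mol, is smaller than that of partner A, 11.0 kcal/mol. Opposite that cost I place an electronic interaction energy of -13.1 kcal/mol between the two distorted partners at the transition state at B3LYP-D3(BJ)/def2-SVP in the gas phase.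

How high is the step, then? The calculation gives a barrier of 8.1 kcal/mol in enthalpy above the complex of the two partners at ωB97X-D/def2-SVP//B3LYP-D3(BJ)/def2-SVP in the gas phase. Where does it end? The path closes with a reaction energy in enthalpy between the minima at the two ends of the path at ωB97X-D/def2-SVP//B3LYP-D3(BJ)/def2-SVP in the gas phase that comes to -43.9 kcal/mol.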